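What sits on and beside the reacting atoms? The step as drawn is `Cl[C:4]1=[CH:1][CH2:11][CH2:13][CH:5]=[CH:6]1.[CH2:8]=[CH2:3]>>Cl[c:4]1[cH:1][cH:11][cH:13][cH:5][cH:6]1.[CH3:8][CH3:3]`.

As drawn, from left to right, this step is a transfer of two hydrogens from a dihydroarene to an alkene, drawn as one step.

Which molecules stand on each side? On the left stand ethene and a chlorinated ring of six carbons, with double bonds between C4 and C1 and between C5 and C6. On the right stand chlorobenzene and ethane.

What sits at the reacting carbons? C11 and C13 are neighbours in the ring, and each carries two hydrogens, H11 among those on C11 and H13 among those on C13. C11 is bonded to the alkene carbon C1, and C13 to the alkene carbon C5. The chlorine stands on C4, the ring neighbour of C1. C8 and C3 are the two methylene ends of ethene.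

Which bonds change? H11 passes from C11 to C8: H11-C11 breaks and H11-C8 forms. H13 passes from C13 to C3: C13-H13 breaks and H13-C3 forms. C8-C3 drops to a single bond, and C11-C13 gains double-bond character.

The energies are electronic, in the gas phase; by reaction energy is meant the difference between the separate, relaxed molecules of the two sides; only the level of the energy changes: the geometries are those of B3LYP-D3(BJ)/def2-SVP.

The reaction energy of this step is -40.8 kcal/mol at M06-2X/def2-TZVP, -40.0 kcal/mol at ωB97M-V/def2-TZVP, a shift of +0.8 kcal/mol.

Within the class, over 42 counted steps, the same change of level shifts the reaction energy by +0.6 kcal/mol in the median, by +0.4 kcal/mol to +0.8 kcal/mol in eight of ten; this step, one of those counted, lies at the upper end of that span.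

For a further step of this class, the class's rule gives its reaction energy at ωB97M-V/def2-TZVP as the one at M06-2X/def2-TZVP plus 0.6 kcal/mol, give or take 0.2 kcal/mol (how far the span above reaches from its median); such a margin covers the move from one level to the other and says nothing of the error left at the second.

For this step the rule yields -40.8 kcal/mol plus 0.6 kcal/mol, that is -40.2 kcal/mol, where ωB97M-V/def2-TZVP gives -40.0 kcal/mol, a gap of 0.2 kcal/mol, inside the margin.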